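How high is the barrier for the reaction of `[O-:2][N+:3]#[C:7]C(F)(F)F` with `COC(=O)C1=CC(=O)[CH:8]=[CH:5]C1=O`, and how does the quoted value depend on the kind of energy and on the starting point of the count?

In `[O-:2][N+:3]#[C:7]C(F)(F)F`, C7 bears the trifluoromethyl group and is bonded to N3, which carries O2; N3 has a formal positive charge and O2 a formal negative charge. In `COC(=O)C1=CC(=O)[CH:8]=[CH:5]C1=O`, C5 and C8 form a double bond in a six-membered ring. Each of them carries one hydrogen and sits next to a ketone carbon, and the ester group stands on the ring carbon bonded to the ketone carbon next to C5. Two bonds form, C7-C5 and O2-C8, while C5-C8 drops to a single bond and N3-C7 drops from a triple to a double bond. At the transition state the reacting atoms form a ring of five atoms. Among the kinds of energy in question, the enthalpy of activation is the enthalpy of the transition state minus that of the reactants.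

As drawn, from left to right, this step is a 1,3-dipolar cycloaddition of a nitrile oxide to an alkene.

The forecaster reasoned that the two ketone groups flanking C5-C8 would activate this double bond and pull the barrier down. It reasoned that two electron-poor partners would be a less ideal match, and that this should keep the barrier up. For the overall energy, the forecaster reasoned that two pi bonds would give way to two new sigma bonds and that the charges of the dipole would be neutralised, so the step should be exothermic. The forecaster expected the lost conjugation of the ring to trim that gain.

What follows is electronic energy at ωB97M-V/def2-TZVP on geometries from B3LYP-D3(BJ)/def2-SVP in the gas phase wherever nothing else is named, with each barrier counted from the separated molecules.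

The calculation places the saddle point at a barrier of 9.4 kcal/mol in electronic energy above the separated molecules at ωB97M-V/def2-TZVP//B3LYP-D3(BJ)/def2-SVP in the gas phase. The blind forecast of 12.0 kcal/mol for the barrier in electronic energy above the separated molecules at ωB97M-V/def2-TZVP//B3LYP-D3(BJ)/def2-SVP in the gas phase lies 2.6 kcal/mol over the calculated value. Comparing the two ends of the step, the calculation finds a reaction energy of -46.6 kcal/mol in electronic energy between the separate, relaxed molecules of the two sides at ωB97M-V/def2-TZVP//B3LYP-D3(BJ)/def2-SVP in the gas phase. Concerning the overall energy, the blind forecast of -36.0 kcal/mol for the reaction energy in electronic energy between the separate, relaxed molecules of the two sides at ωB97M-V/def2-TZVP//B3LYP-D3(BJ)/def2-SVP in the gas phase lies 10.6 kcal/mol over the calculated value.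

The same saddle point can be quoted in several kinds of energy. The first correction to the bare energy yields a barrier of 9.9 kcal/mol in electronic energy with zero-point energy above the separated molecules at ωB97M-V/def2-TZVP//B3LYP-D3(BJ)/def2-SVP in the gas phase. Next in line stands a barrier of 9.5 kcal/mol in enthalpy above the separated molecules at ωB97M-V/def2-TZVP//B3LYP-D3(BJ)/def2-SVP in the gas phase. The step to free energy brings a barrier of 24.1 kcal/mol in free energy (harmonic, 1 atm) above the separated molecules at ωB97M-V/def2-TZVP//B3LYP-D3(BJ)/def2-SVP in the gas phase. A different treatment of the low modes yields a barrier of 24.1 kcal/mol in free energy (low modes after Grimme, 1 atm) above the separated molecules at ωB97M-V/def2-TZVP//B3LYP-D3(BJ)/def2-SVP in the gas phase. A change of standard state then leads to a barrier of 22.2 kcal/mol in free energy (low modes after Grimme, 1 M) above the separated molecules at ωB97M-V/def2-TZVP//B3LYP-D3(BJ)/def2-SVP in the gas phase.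

The count has a second starting point. From there the calculation finds a barrier of 15.8 kcal/mol in electronic energy above the complex of the two partners at ωB97M-V/def2-TZVP//B3LYP-D3(BJ)/def2-SVP in the gas phase. Counted from the complex of the two partners the barrier in electronic energy at B3LYP-D3(BJ)/def2-SVP in the gas phase is 9.1 kcal/mol higher than counted from the separated molecules. Keep basis-set superposition in mind: with a double-zeta basis, partners that sit close use each other's basis functions, so the complex and the saddle point both come out a few kcal/mol too low relative to the separated molecules.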